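`Clc1ccccc1[C@H:6]([CH:4]=[CH2:8])[O:2][C:3](C(Cl)(Cl)Cl)=[NH:7]`

N7-C8 has to form and O2-C6 has to break in the reaction as drawn: `Clc1ccccc1[C@H:6]([CH:4]=[CH2:8])[O:2][C:3](C(Cl)(Cl)Cl)=[NH:7]>>Clc1ccccc1/[CH:6]=[CH:4]/[CH2:8][NH:7][C:3](C(Cl)(Cl)Cl)=[O:2]`. The step drawn here, read from left to right, is a [3,3]-sigmatropic rearrangement of an allylic imidate to an amide (the Overman type).

The reactant, `[CH2:8]=[CH:4][C@H:6]([O:2][C:3](=[NH:7])C(Cl)(Cl)Cl)c1ccccc1Cl`, is one open-chain molecule with a single stereocentre drawn at C6. C6 carries a hydrogen, an ortho-chlorophenyl group, the oxygen O2 and a vinyl group, in which C4 is double-bonded to the terminal methylene carbon C8. O2 links C6 to the imidate carbon C3. C3 carries the trichloromethyl group and is double-bonded to N7, and N7 carries one hydrogen. The atoms N7, C3, O2, C6, C4 and C8 make up a chain of six, and its two ends, N7 and C8, are unbonded in the reactant.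

Four further changes run along the same chain. C3-O2 rises to a double bond, and N7-C3 drops to a single bond. C6-C4 rises to a double bond, and C4-C8 drops to a single bond. None of these bonds lies in the aryl ring or the trichloromethyl group. At the saddle point the six reacting atoms form a ring with a chair shape.

The product, `[O:2]=[C:3]([NH:7][CH2:8]/[CH:4]=[CH:6]/c1ccccc1Cl)C(Cl)(Cl)Cl`, is new in its amide group, with O2 as the carbonyl oxygen on C3 and N7 bearing C8 and one hydrogen. It is also new in its trans alkene between C6 and C4, where C6 bears the aryl ring and a hydrogen. C6 is no longer a stereocentre.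

Counted from the reactant at its lowest located minimum: electronic energies, gas phase, geometries from B3LYP-D3(BJ)/def2-SVP throughout. Between B3LYP-D3(BJ)/def2-SVP and B3LYP-D3(BJ)/def2-TZVP this step's barrier moves by -2.5 kcal/mol: from 27.4 kcal/mol to 24.9 kcal/mol. Among the 122 steps of its class computed alike the median move is -1.3 kcal/mol; between -2.5 kcal/mol and -0.2 kcal/mol lie eight of ten: this step lies at the lower edge of that span. In eight of ten or more of these steps the class's median, added to the barrier at B3LYP-D3(BJ)/def2-SVP, gave the barrier at B3LYP-D3(BJ)/def2-TZVP to within 1.2 kcal/mol: on a next step of the class computed alike allow for that much. For this step too the sum came within the allowance: 26.1 kcal/mol, 1.2 kcal/mol from its barrier at B3LYP-D3(BJ)/def2-TZVP; with nothing added the two barriers lie 2.5 kcal/mol apart; this step is one of the 122 steps counted. B3LYP-D3(BJ)/def2-TZVP puts this step's barrier too low: on the same geometries ωB97M-V/def2-TZVP gives 33.7 kcal/mol.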